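`C=[C:3]=[C:6](O)[NH:2][CH2:9][CH2:7]C`

Start with what you can read off the drawing: C6 carries a hydroxyl group and N2, N2 holds one hydrogen and a propyl chain running C9, then C7, then a methyl group, and C3 stands next to C6 in a pair of cumulated double bonds that ends in a terminal methylene group: `C=[C:3]=[C:6](O)[NH:2][CH2:9][CH2:7]C>>C=[C:3](/[C:6](O)=[NH+:2]\[CH2-:9])[CH2:7]C`. In this step a carbon-carbon bond forms, a carbon-carbon bond breaks, a carbon-nitrogen single bond becomes a double bond and a carbon-carbon double bond becomes a single bond; the steps of its class, steps that start from one molecule, taken from a public data set and computed anew, all share this pattern of bonds between the same elements. The sorting looks at the changing bonds and at which of them share an atom, at nothing beyond in the molecule; the members hold up to 9 non-hydrogen atoms. What is the reactant? It is one neutral open chain with no ring, an allene with the hydroxyl group and the nitrogen on the same end. What does C3 carry at the outset? It carries only its two double bonds, one to C6 and one to the terminal methylene carbon. Which bonds change at the carbon skeleton? C7-C3 forms and C9-C7 breaks in the same step, and C6-C3 drops to a single bond. What is new in the product? C3 now bears an ethyl group, built from C7 and its methyl group. N2 is drawn with a positive charge and a double bond to C6. C9, a methylene end on that nitrogen, is drawn with a negative charge. In this class one molecule passes through the saddle point; level, geometries and harmonic frequencies: B3LYP-D3(BJ)/def2-SVP, gas phase; both barriers count from the minimum at the reactant end of the path. No vibration is ever at rest; what all of them keep at absolute zero is the zero-point energy, and its change enters the barrier. In electronic energy the barrier is 68.0 kcal/mol, with zero-point energy 66.0 kcal/mol: this step's correction comes to -2.0 kcal/mol. Over 36 counted steps of the class: a median correction of -2.8 kcal/mol, -3.6 kcal/mol to -1.4 kcal/mol for four in five; this step's correction lies inside that range. The rule to carry over: electronic barrier less 2.8 kcal/mol gives the barrier with zero-point energy, within 1.4 kcal/mol for at least four in five counted steps. Here: 65.2 kcal/mol with the median correction, 66.0 kcal/mol by the calculation: 0.8 kcal/mol apart, inside the margin.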